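`c1cc(C2OCCO2)[n:3][c:7]([N:9]=[N+:8]=[N-:2])c1>>c1cc(C2OCCO2)[n:3]2[n:2][n:8][n:9][c:7]2c1`

`c1cc(-c2ccoc2)[n:3][c:7]([N:9]=[N+:8]=[N-:2])c1>>c1cc(-c2ccoc2)[n:3]2[n:2][n:8][n:9][c:7]2c1`

As drawn, from left to right, either reaction is an azide-tetrazole ring closure.

The two structures differ in one group. The 1,3-dioxolan-2-yl member carries a saturated five-membered ring with two oxygen atoms, joined through the carbon that stands between them; the 3-furyl member carries a furan ring, five-membered with one oxygen atom, joined through a ring carbon that has no bond to that oxygen. The rest of each reactant is the same: a pyridine ring whose nitrogen is N3, with an azide chain on the neighbouring carbon C7. The chain runs from C7 through N9 and N8 to the terminal N2; N8 bears the formal positive charge and N2 the formal negative one. In both reactions N3-N2 forms, joining the end of the chain to the ring nitrogen, and no bond breaks as drawn. The varied group stands on the other ring carbon bonded to N3, so it sits next to an atom that gains a bond. Each product is a fused bicycle: a five-membered tetrazole ring of N3, N2, N8, N9 and C7 shares N3 and C7 with the six-membered ring, and the varied group stays on its carbon.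

The kind of energy and the medium stay the same throughout: electronic energy, in the gas phase; gaps of 1.0 kcal/mol or less are left uncalled; the energies at both levels rest on the geometries optimised at B3LYP-D3(BJ)/def2-SVP; for either member a barrier is the height above the reactant at its lowest located minimum.

The barriers at B3LYP/def2-SVP are 21.5 kcal/mol for the 1,3-dioxolan-2-yl member and 20.7 kcal/mol for the 3-furyl member; the gap, 0.8 kcal/mol, is too close to call.

At B3LYP-D3(BJ)/def2-SVP, the 1,3-dioxolan-2-yl member has a barrier of 20.7 kcal/mol and the 3-furyl member one of 19.6 kcal/mol: the two lie 1.1 kcal/mol apart, and the 3-furyl member has the lower barrier.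

The barriers move by -0.8 kcal/mol for the 1,3-dioxolan-2-yl member and by -1.1 kcal/mol for the 3-furyl member between B3LYP/def2-SVP and B3LYP-D3(BJ)/def2-SVP: the gap (the 3-furyl member's barrier less the 1,3-dioxolan-2-yl member's) goes from -0.8 kcal/mol to -1.1 kcal/mol and so moves by 0.3 kcal/mol.

With 442 pairs of 386 reactions of this class counted, a gap moves by 0.1 kcal/mol in the median where a barrier moves by 0.6 kcal/mol (sizes alone), and by 0.1 kcal/mol or less in eight pairs of ten; the order that is called at B3LYP/def2-SVP, in 89 pairs, stands at B3LYP-D3(BJ)/def2-SVP in 82, is turned round in none and is too close to call in 7; the count takes in this pair too.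

If a further pair of this class is in question, carry the gap over from B3LYP/def2-SVP to B3LYP-D3(BJ)/def2-SVP unchanged and allow 0.1 kcal/mol, which covers eight cases of ten; against a gap's 0.1 kcal/mol, a barrier's own median move is 0.6 kcal/mol: twice as much or more; the 0.1 kcal/mol comes from the spread of the gaps' moves and says nothing of the error of either level.

Here the gap moves by 0.3 kcal/mol, which is beyond the allowance of 0.1 kcal/mol; too close to call at B3LYP/def2-SVP, the pair's order is called at B3LYP-D3(BJ)/def2-SVP: the 3-furyl member has the lower barrier.

How often such an estimate holds was counted on some computed cases of the class; for further cases it may hold less often.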